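`O=c1o[cH:4][cH:9][cH:2][c:8]1Cl.[CH:5]#[CH:1]>>O=C1O[C@@H:4]2[CH:9]=[CH:2][C@@:8]1(Cl)[CH:5]=[CH:1]2`

`O=c1o[cH:4][cH:9][cH:2][c:8]1Cl.FC(F)[C:5]#[CH:1]>>O=C1O[C@H:4]2[CH:9]=[CH:2][C@:8]1(Cl)[C:5](C(F)F)=[CH:1]2`

As drawn, from left to right, either reaction is a Diels-Alder reaction of a 2-pyrone with an alkyne.

The pyrone is the same in the hydrogen member and the difluoromethyl member: a six-membered ring of the ring oxygen, the carbonyl carbon and the four carbons C8, C2, C9 and C4, with chlorine on C8 and hydrogen on each of the other three. C4 is bonded to the ring oxygen, and C8 to the carbonyl carbon. The partner in each member is a terminal alkyne, with C5 triply bonded to C1, and C1 carries hydrogen in both. Two bonds form in each member: C8-C5 and C4-C1. No bond breaks as drawn. C2-C9 rises to a double bond, C8-C2 and C9-C4 drop to single bonds, and the C5-C1 triple bond becomes a double bond. The one group that is changed stands on C5: hydrogen in the hydrogen member, difluoromethyl in the difluoromethyl member. C5 gains a bond, and the group sits directly on this reacting atom. Each product is a bridged bicycle with C4 and C8 as bridgeheads, joined by three links: C2-C9, C5-C1, and the ring oxygen with the carbonyl carbon.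

No lower barrier is named where the two lie within 1.0 kcal/mol; no structure is optimised anew in the solvent model: the geometries are the gas-phase ones; every barrier below is an electronic energy at B3LYP-D3(BJ)/def2-SVP; the two barriers have one kind of zero: the separated molecules.

The barriers in the gas phase are 17.9 kcal/mol for the hydrogen member and 16.1 kcal/mol for the difluoromethyl member: the difluoromethyl member has the lower one, by 1.8 kcal/mol.

In a conductor-like polarizable continuum model of toluene the calculation gives 18.6 kcal/mol for the hydrogen member and 16.7 kcal/mol for the difluoromethyl member: the difluoromethyl member has the lower one, by 1.9 kcal/mol.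

With the change of medium the hydrogen member's barrier moves by +0.7 kcal/mol and the difluoromethyl member's by +0.6 kcal/mol; with its sign, as the difluoromethyl member's barrier less the hydrogen member's, the gap reads -1.8 kcal/mol and then -1.9 kcal/mol: a move of 0.1 kcal/mol.

Over 533 counted pairs, made of 315 reactions of this class, a barrier's move has a median size of 0.7 kcal/mol, a gap's move one of 0.2 kcal/mol, and eight of ten gaps move by no more than 0.5 kcal/mol; the order that is called in the gas phase, in 344 pairs, stands in the conductor-like model of toluene in 320, is turned round in none and is too close to call in 24; this pair is among those counted.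

For a further pair of this class, what the gap is in the gas phase serves as the estimate in the conductor-like model of toluene, and 0.5 kcal/mol is what eight of ten keep within; the barriers themselves move at least twice as far: 0.7 kcal/mol in the median against 0.2 kcal/mol; these numbers leave aside how near the continuum model comes to the truth.

Worked on this pair: a move of 0.1 kcal/mol, within the 0.5 kcal/mol that eight of ten keep; the pair's order holds: the difluoromethyl member has the lower barrier in the gas phase and in the conductor-like model of toluene.

How often such an estimate holds was counted on some computed cases of the class; for further cases it may hold less often.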